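The forecaster thought of a carbon-centred radical meeting an aromatic ring when it saw these structures: `N([c:9]1[cH:1][c:4](-c2ccccc2)ccc1O)C(C/C=C/c1ccccc1)=O.[CH3:8]>>c1([C:4]2C=CC(O)=[C:9]([C@H:1]2[CH3:8])NC(C/C=C/c2ccccc2)=O)ccccc1`. The drawing shows an addition of a small carbon radical to a ring carbon of a six-membered aromatic ring. As drawn, the new bond is C1-C8. C1 is the ring carbon between C9, which bears the amide nitrogen, and C4, which bears the phenyl group. In the product C1 is a saturated ring carbon carrying C8 and one hydrogen, C1-C4 and C9-C1 drop to single bonds, and the unpaired electron is drawn on C4.

The forecaster reasoned from the barrier for methyl addition to a plain benzene ring. It thought of methyl as a nearly neutral, slightly nucleophilic radical. The forecaster argued that attack at C1 would place the spin on C9, on C4 and on the ring carbon para to C1. The phenyl group on C4 should give benzylic-type delocalization, and the amide lone pair on C9 should offer further stabilization. The forecaster concluded that this delocalization would bring the barrier below the benzene value. The two substituted neighbours of C1 should add a slight cost, but the forecaster judged that cost small since methyl would approach from above the ring plane. Weak dispersion contact with the large substrate should also favour the transition state. The step should be exothermic, so the forecaster expected an early transition state. The forecaster assumed for the forming C1-C8 bond the value that additions of this kind usually show, and it reasoned that the reduced barrier would keep that bond slightly long.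

Barriers start from the isolated molecules, as gas-phase electronic energy. The origin of the energies and structures is a neural network potential named OrbMol v2. The climb from the two reactants comes out as a 7.2 kcal/mol barrier. The blind forecast of 7.5 kcal/mol for the barrier lies 0.3 kcal/mol over the calculated value. The step as a whole has a reaction energy of -19.2 kcal/mol between the separated, relaxed molecules of both sides. The path was traced from a single starting conformer.

The two ring bonds at C1 come next, with C1-C4 of length 1.39 Å at the path's reactant end and C9-C1 at 1.39 Å in the path's first minimum. The geometry then shows C1-C4 of length 1.42 Å at the transition state and C9-C1 at 1.41 Å at the transition state. The third picture has a C1-C4 distance of 1.50 Å at the path's end and C9-C1 at 1.50 Å at the product end. The new bond has a C1-C8 distance of 1.55 Å at the end of the path, beside C1-C8 of length 2.18 Å at the saddle point. The guess of 2.32 Å for C1-C8 is 0.14 Å longer than the calculated value. The potential stands in for ωB97M-V in def2-TZVPD. The energy of the separated reactants was raised by four tenths of a kcal/mol, to agree with DFT on steps of this kind.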